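`C[C:5](C)=[O+:2][O-:3].[OH2:4]>>C[C:5](C)([O:2][OH:3])[OH:4]`

`CC(=O)OC[C:5](COC(C)=O)=[O+:2][O-:3].[OH2:4]>>CC(=O)OC[C:5](COC(C)=O)([O:2][OH:3])[OH:4]`

The pair shown is made of two reactions of a single class: from left to right as drawn, an addition of the O-H bond of a single water or alcohol molecule across a carbonyl oxide, computed in the gas phase each time.

In the hydrogen member and the acetoxy member alike, the left-hand side pairs a carbonyl oxide with a water molecule. In the carbonyl oxide, C5 is double-bonded to O2, O2 bears a formal positive charge, and O3, bonded to O2 alone, bears a formal negative charge; in the water molecule, O4 is bonded to H4 and to a second hydrogen. The right-hand side of each reaction is one neutral molecule in which C5 carries O4 as a hydroxyl group and O2 as the inner oxygen of a hydroperoxy group that ends in O3 and H4. The right-hand side has two bonds that the left-hand side lacks, C5-O4 and O3-H4; O4-H4 is lost, and C5-O2 drops to a single bond. The one group that is changed is the substituent on the two carbons bonded to C5: a hydrogen atom in the hydrogen member, an acetoxy group in the acetoxy member, once on each of those carbons. On both sides, each of these substituents stands on a carbon next to C5, and neither is on an atom whose bonds change.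

Right-hand side less left-hand side, taken between the separate, relaxed molecules of the two sides: that is either member's reaction energy; reactants and products keep their gas-phase structures, and the solvent model is applied to these in a single-point calculation; which member has the lower, that is the more negative, reaction energy is said only for differences above 1.0 kcal/mol; what is compared throughout is the electronic reaction energy at B3LYP-D3(BJ)/def2-SVP.

In the gas phase the reaction energy of the hydrogen member is -44.1 kcal/mol and that of the acetoxy member -52.8 kcal/mol, so that the acetoxy member lies 8.7 kcal/mol lower.

In a conductor-like polarizable continuum model of acetonitrile the hydrogen member shows a reaction energy of -36.5 kcal/mol, the acetoxy member one of -45.9 kcal/mol, so that the acetoxy member lies 9.4 kcal/mol lower.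

The difference, the acetoxy member's reaction energy less the hydrogen member's, is itself a reaction energy: that of a formal exchange, the acetoxy member's reaction run forwards and the hydrogen member's run backwards.

Putting the conductor-like model of acetonitrile in place of the gas phase shifts the hydrogen member's reaction energy by +7.6 kcal/mol and the acetoxy member's by +6.9 kcal/mol; the difference reads -8.7 kcal/mol in the gas phase and -9.4 kcal/mol in the conductor-like model of acetonitrile and so changes by 0.7 kcal/mol.

The count for this class covers 132 pairs built from 95 reactions: signs aside, the median is 6.8 kcal/mol for a reaction energy's shift and 0.6 kcal/mol for a difference's change, and 1.6 kcal/mol bounds the change in eight pairs out of ten; a lower member is named in the gas phase in 87 pairs; in the conductor-like model of acetonitrile that member stays lower in 79, gives way in none, and the call is too close in 8; this pair was itself counted.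

For a pair of the class that was not counted, carry the difference in the gas phase over unchanged; eight times out of ten the difference in the conductor-like model of acetonitrile lies within 1.6 kcal/mol of that; the ranking is kept in 79 of 87 ranked pairs; for a single reaction energy the median shift is 6.8 kcal/mol, two times the difference's 0.6 kcal/mol or more; agreement between the two settings is counted; the accuracy of the continuum model is a separate matter.

In this pair the difference changes by 0.7 kcal/mol, within the rule's 1.6 kcal/mol; and the acetoxy member keeps the lower reaction energy from the gas phase to the conductor-like model of acetonitrile.

How often such an estimate holds was counted on some computed cases of the class; for further cases it may hold less often.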